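Three bonds are at stake in `C[C:4]#[C:7][CH2:9][B:5]1OCCO1.FC(F)(F)[CH:3]=[O:8]>>C[C:4](=[C:7]=[CH2:9])[C@@H:3](C(F)(F)F)[O:8][B:5]1OCCO1`: C4-C3 and B5-O8 have to form, and C9-B5 has to break. In the alkyne `C[C:4]#[C:7][CH2:9][B:5]1OCCO1`, the methylene carbon C9 links the boron atom B5 to the alkyne carbon C7, and the other alkyne carbon, C4, carries the methyl group. B5 belongs to a five-membered ring with two oxygen atoms and two carbon atoms. In the aldehyde `FC(F)(F)[CH:3]=[O:8]`, the carbonyl carbon C3 bears the trifluoromethyl group and a hydrogen, and O8 is the carbonyl oxygen. On the right of the arrow, O8 carries the boron ring, C3 bears four different groups, and C4, C7 and C9 are joined by two double bonds in a row. In the same step, O8-C3 drops to a single bond and C7-C9 rises to a double bond.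

The step drawn here, read from left to right, is a propargylboration of an aldehyde, in which the far end of the triple bond takes the carbonyl carbon over a ring of six.

At B5 the bonded partner changes: C9 on the left of the arrow, O8 on the right. C4-C3 is the new bond between the two carbon skeletons.

In what follows, unless the sentence names something else, read every energy as electronic energy at B3LYP-D3(BJ)/def2-SVP in the gas phase and every barrier as measured from the complex of the two partners. Throughout, by bond order is meant the Wiberg bond order in the IAO basis, by charge the IAO charge. The distances to watch are those of C4 to C3, of B5 to O8 and of C9 to B5. In the calculation, 3% of the way along the stretch of the path in which the bonds change, the electronic energy at B3LYP-D3(BJ)/def2-SVP in the gas phase lies 3.7 kcal/mol above the complex of the two partners; C4-C3 measures 2.89 Å (bond order 0.04), B5-O8 measures 2.18 Å (0.16), C9-B5 measures 1.59 Å (0.92).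

Where does the transition state lie? The transition state is reached at 48% of the stretch of the path in which the bonds change. The climb to this saddle point comes out as a barrier of 9.6 kcal/mol at B3LYP-D3(BJ)/def2-SVP in the gas phase, in electronic energy, above the complex of the two partners. Beside it stands a barrier of 12.2 kcal/mol at ωB97M-V/def2-TZVP//B3LYP-D3(BJ)/def2-SVP in the gas phase, in electronic energy, above the complex of the two partners.

How far have the three bonds changed at that saddle point, counted in bond order? The three forming and breaking bonds have made 35% of their change in bond order at the transition state, on average: by that measure (under 40% early, over 60% late) it is early; where it lies on the way, in per cent of the stretch, is another measure.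

Which of the bonds has come further there? At the transition state, B5-O8 is further along than C4-C3, and C9-B5 and C4-C3 are about equally far along at the transition state.

Do the two bonds at B5 change together or one after the other? Along the path C9-B5 lags behind B5-O8. For these two, B5-O8 is half changed at 41% of the stretch of the path in which the bonds change, and C9-B5 is half changed at 66% of that stretch. For the new carbon-carbon bond, C4-C3 is half changed at 62% of that stretch. Seen as a whole, the path runs in one stage.

Past the saddle point, C4-C3, B5-O8 and C9-B5 are read once more. 99% of the way along the stretch of the path in which the bonds change, the electronic energy at B3LYP-D3(BJ)/def2-SVP in the gas phase lies 24.5 kcal/mol below the complex of the two partners; C4-C3 measures 1.56 Å (bond order 0.92), B5-O8 measures 1.37 Å (1.07), C9-B5 measures 2.45 Å (0.08). At 99% of that stretch the path is not yet at its end: the energy there lies 15.6 kcal/mol above the minimum at the product end of the path. The calculation assigns the step a -40.1 kcal/mol reaction energy at B3LYP-D3(BJ)/def2-SVP in the gas phase, in electronic energy, between the minima at the two ends of the path.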